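Question: for the addition of `C[N-][N+]#CC(F)(F)F` to `N#C/C=C/C#N`, which gives `CN1N=C(C(F)(F)F)[C@H](C#N)[C@H]1C#N`, follow the reaction along its path and state where the transition state lies and how high the barrier is.

Answer. Start with the groups on the reacting atoms, as the labelled reaction `C[N-:3][N+:8]#[C:9]C(F)(F)F.N#C/[CH:2]=[CH:1]/C#N>>C[N:3]1[N:8]=[C:9](C(F)(F)F)[C@H:2](C#N)[C@H:1]1C#N` shows them. In the three-atom partner, N3 carries a methyl group and the formal negative charge, N8 in the middle carries the formal positive charge, and C9 carries the trifluoromethyl group. In the alkene partner, C2 and C1 each bear one hydrogen and one cyano group, and the two cyano groups stand trans across the double bond. The product is a ring of five atoms, made up of N3, N8, C9, C2 and C1. To close it, C9-C2 forms and N3-C1 forms. As drawn, C9-N8 goes from a triple bond to a double bond, and C2-C1 drops to a single bond. At the transition state the reacting atoms form a ring of five atoms.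

Three things are open. Does the path run through one stage or through several? Where on it does the transition state lie? How high is the barrier?

Two conventions come in ahead of the numbers. For bonding, the bond orders are of Wiberg's kind, in the IAO basis and the charges are IAO charges. For energies, the level is B3LYP-D3(BJ)/def2-SVP in the gas phase and the energies are given in electronic energy, unless something else is named; a barrier is counted from the complex of the two partners.

On the shape of the path, the path has a single stage.

Now walk from the reactant end. The things to look at on the climb are the two gaps between the partners, from the carbon with the trifluoromethyl group to C2 and from the nitrogen with the methyl group to C1. The calculation finds that at 26% of the stretch of the path in which the bonds change the electronic energy at B3LYP-D3(BJ)/def2-SVP in the gas phase is 5.8 kcal/mol above the complex of the two partners, with C9-C2 at 2.45 Å (bond order 0.14), N3-C1 at 2.57 Å (0.11).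

Where does the top of the climb come? Computed along the same stretch, the transition state lies at 39% of the stretch of the path in which the bonds change, and judged by how far the bond changes have come, the transition state is early.

How high is that top? The path's own level yields a barrier in electronic energy above the complex of the two partners at B3LYP-D3(BJ)/def2-SVP in the gas phase that comes to 6.9 kcal/mol. A single-point energy on the same geometries yields a barrier in electronic energy above the complex of the two partners at ωB97M-V/def2-TZVP//B3LYP-D3(BJ)/def2-SVP in the gas phase that comes to 9.1 kcal/mol.

How far along the stretch does each new bond pass the middle of its change? For the carbon-carbon bond, C9-C2 reaches half of its change at 53% of the stretch of the path in which the bonds change. For the nitrogen-carbon bond, N3-C1 reaches half of its change at 62% of that stretch.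

What remains is the product end. Look there at the same two contacts, now the two ring bonds that tie C2 and C1 with their cyano groups into the heterocycle, and at the energy. Close to the end of the stretch, at 97% of the stretch of the path in which the bonds change the electronic energy at B3LYP-D3(BJ)/def2-SVP in the gas phase is 36.2 kcal/mol below the complex of the two partners, with C9-C2 at 1.58 Å (bond order 0.93), N3-C1 at 1.68 Å (0.85).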